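`[H]/[N:2]=[C:6](/[CH:3]=[C:7](N)N)[NH:9]N`

Two amino groups sit on C7 and a hydrazino group sits on C6 in the reaction as drawn, `[H]/[N:2]=[C:6](/[CH:3]=[C:7](N)N)[NH:9]N>>N[C:7](N)([CH:3]=[C:6]=[NH:2])[NH:9]N`. Steps of two public data sets, computed anew, with the same pattern of forming, breaking and order-changing bonds between the same elements make up its class. The reactant is one neutral open-chain molecule, and its backbone runs N2, C6, C3, C7 with double and single bonds in alternation. C6 is an imine carbon: a double bond joins it to N2, which bears one hydrogen, and single bonds join it to C3 and N9. N9 bears one hydrogen and the unlabelled terminal amino group of the hydrazino unit. C3 bears one hydrogen and stands between C6 and C7, with a double bond to C7. C7 carries no hydrogen, and its two amino groups are its only substituents. The product is an isomer of the reactant: one molecule gives one molecule. One bond forms and one breaks: N9-C7 forms and N9-C6 breaks, so the hydrazino group passes from C6 to C7 across C3. C7-C3 drops to a single bond, and C6-C3 rises to a double bond. C6-N2 is drawn as a double bond on both sides of the arrow. The hydrogens on N2, C3 and N9 stay on those atoms, and the two amino groups stay on C7. At the saddle point C3, C6, C7 and N9 form a ring of four atoms; N2 stands outside that ring, and so does C6-N2, a bond that changes. In the product C7 bears four single bonds, to its two amino groups, to N9 and to C3, while C6 bears just its two double bonds, to C3 and to N2, the carbon chain of a ketenimine. On geometries from B3LYP-D3(BJ)/def2-SVP throughout: electronic energies in the gas phase, with barriers from the minimum at the reactant end of the path. From B3LYP/def2-SVP to B3LYP-D3(BJ)/def2-SVP this step's barrier goes from 51.9 kcal/mol to 50.6 kcal/mol: by -1.3 kcal/mol. In its class, 181 steps computed alike, the same change comes to -0.4 kcal/mol in the median and to between -1.1 kcal/mol and +0.1 kcal/mol in eight of ten: this step lies under the lower end of that span. A small median move, -0.4 kcal/mol: what counts on a next step of this class computed alike is the allowance, 0.7 kcal/mol around the barrier at B3LYP/def2-SVP with the median added: it held in eight of ten or more of these steps. On this step itself 51.9 kcal/mol with the median added gives 51.5 kcal/mol, 0.9 kcal/mol from the 50.6 kcal/mol at B3LYP-D3(BJ)/def2-SVP: outside that allowance; taken as it is, the barrier at B3LYP/def2-SVP misses that at B3LYP-D3(BJ)/def2-SVP by 1.3 kcal/mol; this step is itself among the 181 steps counted.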